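`C[C:3]([CH3:4])=[CH:6][CH-:1][N+:8]#[C:9]C#N>>C[C:3](=[CH2:4])/[CH:6]=[CH:1]\[N:8]=[CH:9]\C#N`

`C[C:3]([CH3:4])=[CH:6][CH-:1][N+:8]#[C:9]C1OCCO1>>C[C:3](=[CH2:4])/[CH:6]=[CH:1]\[N:8]=[CH:9]\C1OCCO1`

Taken from left to right as drawn, each of the two reactions is a [1,6] shift of hydrogen from a methyl group, cis to the dipole on the far carbon of the vinyl group, to the nitrile carbon of a C-vinyl nitrile ylide, giving a 2-azatriene.

One group separates the two structures: the substituent on C9 is a cyano group in the cyano member and a 1,3-dioxolan-2-yl group in the 1,3-dioxolan-2-yl member. On the left-hand side of each reaction stands the ylide. There, C3 carries two methyl groups, one of them C4, and a double bond to C6; C6 is joined to C1, which bears the negative formal charge; C1 is joined to N8, which bears the positive formal charge and is triply bonded to C9. On the right-hand side stands a neutral open chain in which both formal charges are gone. The changes are the same in the two reactions. H4 sits on C4 on the left and on C9 on the right, so the C4-H4 bond is lost and the C9-H4 bond is new. C4-C3 rises to a double bond, C6-C1 rises to a double bond, and C3-C6 drops to a single bond. The carbon-nitrogen triple bond of the left-hand side is a double bond on the right. On both sides the changed group stands directly on C9, an atom whose bonds change, and on the right it shares that atom with the former H4.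

The four numbers rest on the structures optimised at B3LYP-D3(BJ)/def2-SVP, on which the harmonic frequencies are computed at the same level; lower means further towards the negative; at 1.0 kcal/mol or less apart, two reaction energies are too close to call; the level B3LYP-D3(BJ)/def2-SVP and the gas phase are common to the four reaction energies; both reaction energies are defined alike: the difference between the reactant and the product, each at its lowest located minimum, with the left-hand side subtracted; the conditions behind a free energy are an ideal gas at 1 atm for each molecule, and 298.15 K.

The reaction energies in electronic energy are -21.4 kcal/mol (the cyano member) and -20.8 kcal/mol (the 1,3-dioxolan-2-yl member); with a difference of 0.6 kcal/mol no lower member is named.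

Taken in free energy, the reaction energy is -19.7 kcal/mol in the cyano member's case and -18.2 kcal/mol in the 1,3-dioxolan-2-yl member's; the two differ by 1.5 kcal/mol, with the cyano member the lower.

On paper, the 1,3-dioxolan-2-yl member's reaction forwards and the cyano member's backwards add up to an exchange, whose energy is the 1,3-dioxolan-2-yl member's reaction energy less the cyano member's.

Between electronic energy and free energy the shifts in reaction energy are +1.7 kcal/mol for the cyano member, +2.6 kcal/mol for the 1,3-dioxolan-2-yl member; the difference was +0.6 kcal/mol and becomes +1.5 kcal/mol: a change of 0.9 kcal/mol.

For 123 counted pairs from 113 reactions of the class, the median sizes are 2.1 kcal/mol for the shift of a reaction energy and 0.5 kcal/mol for the change of a difference; in eight pairs out of ten the change stays at 1.0 kcal/mol or less; for the 88 pairs that can be ranked in electronic energy, the ranking in free energy is the same in 78, reversed in none and too close to call in 10; this pair was itself counted for the class.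

If a further pair from the class is to be judged, carry the difference in electronic energy over unchanged; eight times out of ten the difference in free energy lies within 1.0 kcal/mol of that; the ranking is kept in 78 of 88 ranked pairs; a difference changes by 0.5 kcal/mol in the median, a reaction energy on its own shifts by 2.1 kcal/mol: at least twice as much; the accuracy of the harmonic treatment is not what these counts test.

The rule, applied to this pair, misses by 0.9 kcal/mol, within the 1.0 kcal/mol allowed; and a ranking is possible in free energy (the cyano member lower) but not in electronic energy.

How often such an estimate holds was counted on some computed cases of the class; for further cases it may hold less often.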